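What is the barrier of the step `Br[C:1]([CH:6]=[CH2:8])=[CH2:3].N#Cc1cccc([CH:9]=[O:4])c1>>N#Cc1cccc([C@@H:9]2[CH2:3][C:1](Br)=[CH:6][CH2:8][O:4]2)c1`, and on which choices does its value depend?

In the first molecule the bromine sits on C1, which is bonded to the methylene end C3 and to C6 of the vinyl group, whose own methylene end is C8. In the second molecule the carbonyl carbon C9 carries the aryl ring, and that ring bears a cyano group in the meta position. The new bonds C3-C9 and C8-O4 form. C1-C6 rises to a double bond, while C3-C1, C6-C8 and C9-O4 each drop to a single bond. The product holds a ring of six atoms, with the bromine still on C1.

The step drawn here, read from left to right, is a hetero-Diels-Alder reaction of a diene with a heterodienophile.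

The forecaster reasoned that the cyano group would make the aldehyde more electrophilic. It argued that the bromine would withdraw electron density from the diene and would give no help. The forecaster assumed that no catalyst would activate the carbonyl group, and it reasoned that the barrier should reflect this.

Now the numbers: energies are given in electronic energy at ωB97M-V/def2-TZVP//B3LYP-D3(BJ)/def2-SVP in the gas phase and a barrier is counted from the separated molecules, unless something else is named. The calculation arrives at a 22.4 kcal/mol barrier at ωB97M-V/def2-TZVP//B3LYP-D3(BJ)/def2-SVP in the gas phase, in electronic energy, above the separated molecules. The blind forecast of 26.0 kcal/mol for the barrier in electronic energy above the separated molecules at ωB97M-V/def2-TZVP//B3LYP-D3(BJ)/def2-SVP in the gas phase was 3.6 kcal/mol too high.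

The complex of the partners offers a second zero, and this saddle point then stands at a 26.7 kcal/mol barrier at ωB97M-V/def2-TZVP//B3LYP-D3(BJ)/def2-SVP in the gas phase, in electronic energy, above the complex of the two partners. The level of the geometries offers a direct view of how far apart the two zeros lie. There, counted from the complex of the two partners the barrier in electronic energy at B3LYP-D3(BJ)/def2-SVP in the gas phase is 6.1 kcal/mol higher than counted from the separated molecules. One caution: in a basis of this size each partner borrows the other's basis functions once the two are close, which lowers the complex and the transition state by a few kcal/mol against the separated molecules (basis-set superposition).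

The next question concerns the level of theory, with the geometries kept fixed. Across the levels, the barrier in electronic energy above the separated molecules in the gas phase, always with the saddle point and the minima on both sides as optimised at B3LYP-D3(BJ)/def2-SVP, comes to 16.9 kcal/mol at B3LYP-D3(BJ)/def2-SVP, 20.7 kcal/mol at B3LYP-D3(BJ)/def2-TZVP, 17.5 kcal/mol at PBE0-D3(BJ)/def2-TZVP, 23.8 kcal/mol at ωB97X-D/def2-TZVP and 22.4 kcal/mol at ωB97M-V/def2-TZVP. Set against the level of the geometries, in electronic energy in the gas phase, the change from B3LYP-D3(BJ)/def2-SVP to B3LYP-D3(BJ)/def2-TZVP//B3LYP-D3(BJ)/def2-SVP raises the barrier, counted from the separated molecules, by 3.8 kcal/mol. For the first range-separated entry, in electronic energy in the gas phase, the change from B3LYP-D3(BJ)/def2-SVP to ωB97X-D/def2-TZVP//B3LYP-D3(BJ)/def2-SVP raises the barrier, counted from the separated molecules, by 6.9 kcal/mol. For the remaining hybrid, in electronic energy in the gas phase, the change from B3LYP-D3(BJ)/def2-SVP to PBE0-D3(BJ)/def2-TZVP//B3LYP-D3(BJ)/def2-SVP moves the barrier, counted from the separated molecules, by 0.6 kcal/mol: the two values count as about the same.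

The barrier, counted from the separated molecules, moves by 0.9 kcal/mol on the way from the gas phase into a conductor-like polarizable continuum model of acetonitrile, at B3LYP-D3(BJ)/def2-SVP, in electronic energy: the two values count as about the same. The barrier, counted from the separated molecules, moves by 0.6 kcal/mol on the way from the gas phase into the SMD (solvation model based on density) continuum model of acetonitrile, at B3LYP-D3(BJ)/def2-SVP, in electronic energy: the two values count as about the same. The barrier, counted from the separated molecules, moves by 0.5 kcal/mol on the way from the gas phase into a conductor-like polarizable continuum model of toluene, at B3LYP-D3(BJ)/def2-SVP, in electronic energy: the two values count as about the same. The barrier, counted from the separated molecules, moves by 0.8 kcal/mol on the way from the gas phase into the SMD (solvation model based on density) continuum model of toluene, at B3LYP-D3(BJ)/def2-SVP, in electronic energy: the two values count as about the same.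

What remains is where the step leads. The forecaster reasoned that trading two pi bonds for two new single bonds should release energy. It also thought that the strong carbon-oxygen pi bond should reduce that release. The aldehyde's lost conjugation with the aryl ring would reduce it as well.

The step has a reaction energy of -26.6 kcal/mol at ωB97M-V/def2-TZVP//B3LYP-D3(BJ)/def2-SVP in the gas phase, in electronic energy, between the separate, relaxed molecules of the two sides. The blind forecast of -23.0 kcal/mol for the reaction energy in electronic energy between the separate, relaxed molecules of the two sides at ωB97M-V/def2-TZVP//B3LYP-D3(BJ)/def2-SVP in the gas phase was 3.6 kcal/mol too high. The path has a reaction energy of -21.4 kcal/mol at ωB97M-V/def2-TZVP//B3LYP-D3(BJ)/def2-SVP in the gas phase, in electronic energy, between the minima at the two ends of the path. The path also has a reaction energy of -18.5 kcal/mol at B3LYP-D3(BJ)/def2-SVP in the gas phase, in electronic energy, between the minima at the two ends of the path.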